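Look at the step as drawn: `C=C[N:1]=[N+:3]=[N-:5].COC(=O)C[C:2]#[C:7]C>>C=C[n:1]1[n:3][n:5][c:2](CC(=O)OC)[c:7]1C`. As drawn, from left to right, this step is a 1,3-dipolar cycloaddition of an azide to an alkyne. Which bonds have to be made, and which broken? N1-C7 and N5-C2 are the two new bonds, and no bond breaks. What are the molecules? On the left you have vinyl azide, a chain of three nitrogens, N1, N3 and N5, with a vinyl group on N1, a formal positive charge on N3 and a formal negative charge on N5. Beside it stands an alkyne, its triple bond between C2 and C7. What sits on those two carbons? C7 carries a methyl group, and C2 carries a methylene group bearing a methyl ester. On the right you have one molecule, a triazole, its ring of five atoms running N1, N3, N5, C2, C7. Which end meets which? N1, the nitrogen with the vinyl group, is bonded to C7, the carbon with the methyl group; N5, the end of the chain, is bonded to C2, the carbon with the ester side chain. And the multiple bonds of the left side? N1-N3 and N3-N5, double in the azide, and C7-C2, triple in the alkyne, are drawn as ring bonds of the triazole, and the drawing of the product has no formal charges. Each reaction energy is taken between the separate, relaxed molecules of the two sides; the geometries come from B3LYP-D3(BJ)/def2-SVP and stay the same at both levels; all energies are electronic energies in the gas phase. From M06-2X/def2-TZVP to ωB97M-V/def2-TZVP this step's reaction energy goes from -69.6 kcal/mol to -73.5 kcal/mol, a shift of -3.9 kcal/mol. Over 427 counted steps of this class, the median shift is -3.5 kcal/mol, with eight of ten between -4.5 kcal/mol and -3.1 kcal/mol; this step is among those counted and lies inside that span. With a further step of this class in hand, take 3.5 kcal/mol off the value at M06-2X/def2-TZVP, and the result estimates its reaction energy at ωB97M-V/def2-TZVP, usually to within 1.0 kcal/mol, as far as that span reaches from the median; it is the shift's spread that the margin measures: how near either level comes to the true value is another matter. Worked on this step, -69.6 kcal/mol less 3.5 kcal/mol makes -73.1 kcal/mol, against -73.5 kcal/mol at ωB97M-V/def2-TZVP, a gap of 0.4 kcal/mol, inside the margin.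

How often such an estimate holds was counted on some computed cases of the class; for further cases it may hold less often.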